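Let us put the reactant `C[N:4]([C:8](=O)O)[C:9](N)=[C:6]=N` on the board and read what sits where. N4 carries three things: a methyl group, the carboxyl carbon C8 and the carbon C9. C8 has its carbonyl oxygen and its hydroxyl group. C9 bears an amino group and is drawn with a double bond to C6, and C6 is drawn with a second double bond to a terminal nitrogen that holds one hydrogen. C6 is therefore the middle atom of a cumulated unit.

Now the product, `[H]/N=[C:6]([C:8](=O)O)\[C:9](N)=[N:4]/C`. The carboxyl group stands on C6. The bond C8-N4 breaks, and the new bond C8-C6 forms. In the drawing C9-C6 drops to a single bond, and C9-N4 rises to a double bond. The terminal nitrogen keeps its double bond to C6 and its hydrogen. The reacting atoms N4, C9, C6 and C8 make a ring of four at the transition state, so the carboxyl group is handed over within one molecule.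

What would one say with the structures alone? The forecaster reasoned that the lone pair of N4 is shared with the carbonyl group on C8. It reasoned that loosening C8-N4 gives up this sharing early, while the pair would then be available for the new double bond to C9. The forecaster expected the breaking bond to be stretched a good deal at the transition state. It thought that the carbon-carbon bond would form late onto the cumulated carbon, so that C8-C6 should still be long there. By bond order the forecaster judged C8-N4 to be the more advanced of the two. For the barrier, the forecaster argued that a four-membered acyl shift is costly and that the conjugation of N4 with the carbonyl group is paid for early, and it expected the stability of the product to soften the cost somewhat.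

How long are the two bonds at the saddle point? The calculation gives 1.49 Å for C8-N4 and 2.27 Å for C8-C6 at the transition state. On the breaking bond: the forecast of 1.85 Å for C8-N4 came out 0.36 Å too long. On the forming bond: the forecast of 2.05 Å for C8-C6 came out 0.22 Å too short.

How far has each bond come? A word on the yardstick: bond orders are Wiberg bond orders in the IAO basis and charges are IAO charges, at B3LYP-D3(BJ)/def2-SVP on the data set's geometries. The calculation gives a C8-N4 bond order of 0.84 at the transition state and a C8-C6 bond order of 0.25. As shares of the whole change: C8-N4 has made 26% of its change in bond order, and C8-C6 has made 25% of its change in bond order. On the comparison of the two: the blind forecast that C8-N4 would be further along than C8-C6 at the transition state stays open: the calculation does not settle it. The two bonds of the backbone come out as a C9-C6 bond order of 1.14 at the transition state and a C9-N4 bond order of 1.35. Which side does this picture look like? By the calculation, the saddle point is early.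

Where does the charge sit on the three atoms of the hand-over? The calculation puts 0.55 e on C8 at the transition state, -0.13 e on C6 and -0.14 e on N4.

Now we need energies, and a convention for them: energies are given in electronic energy at B3LYP-D3/TZVP in the gas phase, unless something else is named, and a barrier is counted from the reactant as the data set optimised it on its own. The energies are the RGD1 data set's own, at B3LYP-D3/TZVP; the set assigned the saddle point to this reaction with a trained classifier and reports no path followed from it at a DFT level; bond orders and charges are ours, at B3LYP-D3(BJ)/def2-SVP on the data set's geometries. The data set lists this step in the opposite direction: the side told here as the reactant is the one that it lists as the product, and the barrier told here is counted from the data set's own energies of the saddle point and of that side.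

How high is the climb? The calculation gives a 42.0 kcal/mol barrier in electronic energy at B3LYP-D3/TZVP in the gas phase (above the reactant as the data set optimised it on its own). On the barrier: the blind forecast of 32.0 kcal/mol for the barrier in electronic energy at B3LYP-D3/TZVP in the gas phase (above the reactant as the data set optimised it on its own) came out 10.0 kcal/mol too low. How do the two sides compare? The calculation gives a -17.7 kcal/mol reaction energy in electronic energy at B3LYP-D3/TZVP in the gas phase (between the molecules of the two sides, each as the data set optimised it on its own). For the way back, the calculation gives a 59.6 kcal/mol reverse barrier in electronic energy at B3LYP-D3/TZVP in the gas phase (above the product as the data set optimised it on its own).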